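The question is how high the barrier of the step `C[C:1]#[N+][CH-:9][C:5](C(=O)C(F)(F)F)=[C:6](C)[CH3:7]>>C/[CH:1]=N/[CH:9]=[C:5](/C(=O)C(F)(F)F)[C:6](C)=[CH2:7]` is, and where that barrier stands among steps of its class.

The bond H7-C1 has to be made and the bond H7-C7 has to be broken. As drawn, from left to right, this step is a [1,6] shift of hydrogen from a methyl group, cis to the dipole on the far carbon of the vinyl group, to the nitrile carbon of a C-vinyl nitrile ylide, giving a 2-azatriene. In the reactant, C1 carries a methyl group and a triple bond to the nitrogen, which bears the positive formal charge. The negative formal charge stands on C9, a carbon with one hydrogen that links the nitrogen to C5. C5 bears the trifluoroacetyl group and a double bond to C6, and C6 carries a methyl group besides C7, the methyl carbon that gives up H7. H7 passes from C7 to C1 across the chain C7, C6, C5, C9, nitrogen, C1. C7-C6 rises to a double bond, C5-C9 rises to a double bond, and C6-C5 drops to a single bond. In the product, both formal charges are gone, C1 bears the former H7 and a methyl group and is double-bonded to the nitrogen, and C7 is a methylene end.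

Barriers from the reactant at its lowest located minimum, in electronic energy, in the gas phase, on geometries optimised at B3LYP-D3(BJ)/def2-SVP. The barrier of this step: 11.2 kcal/mol at M06-2X/def2-TZVP; 10.8 kcal/mol at ωB97M-V/def2-TZVP; the move, -0.4 kcal/mol. The class's own record, 166 steps computed alike: a median move of -1.0 kcal/mol, eight of ten from -1.5 kcal/mol to -0.7 kcal/mol: this step lies over the upper end of that span. For a next step computed alike expect the barrier at ωB97M-V/def2-TZVP within 0.5 kcal/mol of its barrier at M06-2X/def2-TZVP plus the class's median: it held in eight of ten or more of these steps. This step itself: 11.2 kcal/mol at M06-2X/def2-TZVP against 10.8 kcal/mol at ωB97M-V/def2-TZVP, 0.4 kcal/mol apart; with the median added 10.2 kcal/mol, 0.6 kcal/mol apart: outside the allowance; on this step the median added makes the miss larger, not smaller. This step is not among the 166 steps counted.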